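The bonds to make and break can be read straight off the drawing: `CC(C)C[CH2:8][CH2:3][Se@@:2](C)=[O:5]>>CC(C)C[CH:8]=[CH2:3].C[Se:2][OH:5]`. As drawn, from left to right, this step is a selenoxide syn elimination. H8-O5 forms, while H8-C8 and C3-Se2 break. C8-C3 rises to a double bond. The left side is one molecule, a saturated carbon chain ending at C3, which is a methylene joined to Se2. Se2 is a stereocentre as drawn, with a double bond to O5 and a methyl group as its other carbon substituent. C8, the next carbon along the chain, is a methylene too: it bears H8, a second hydrogen and an isobutyl group. The right side is two molecules. One is the terminal alkene, with C3 as its methylene end and the isobutyl group on C8. The other is a small selenium compound in which Se2 keeps its methyl group and has a single bond to O5, and O5 now bears the former H8 as a hydroxyl group. Se2 carries no stereo mark there. For both reaction energies the reactant side's energy is taken off the product side's: a difference between the separate, relaxed molecules of the two sides; in this class one molecule becomes two; energies, geometries and harmonic frequencies alike come from B3LYP-D3(BJ)/def2-SVP, gas phase. This step's reaction energy: 1.6 kcal/mol in electronic energy, -0.8 kcal/mol with zero-point energy; the correction is -2.4 kcal/mol. The correction is a change in zero-point energy, the energy that every vibration keeps even at absolute zero: where one molecule splits, some of its vibrations turn into translation and rotation of the two parts, which takes from the product side's zero-point energy. Class aside, over 8,144 computed steps in which one molecule becomes two, none larger than 24 non-hydrogen atoms, the corrections have their median at -3.8 kcal/mol; -5.0 kcal/mol to -2.4 kcal/mol holds four in five; a step of an unknown class can go by this: take 3.8 kcal/mol off its electronic reaction energy, give or take 1.4 kcal/mol. Set apart as this class, 106 counted steps show a median correction of -2.3 kcal/mol, with -2.7 kcal/mol to -1.9 kcal/mol for four in five; the step told here stands inside that range. For a further step of the class: take 2.3 kcal/mol off its electronic reaction energy to obtain the one with zero-point energy; margin 0.4 kcal/mol, that range's farthest reach from its median; the two margins come from how far the corrections scatter; the error of the level itself is in neither. The coarser rule, worked on this step, gives -2.2 kcal/mol where the calculation has -0.8 kcal/mol: 1.4 kcal/mol apart, inside the coarser rule's margin of 1.4 kcal/mol. The class's rule, worked likewise: 1.6 kcal/mol less 2.3 kcal/mol gives -0.7 kcal/mol, 0.1 kcal/mol from the computed -0.8 kcal/mol, inside the class's margin of 0.4 kcal/mol; on this step the class's rule is the closer of the two.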